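`COC(=O)c1ccc([C@:7]2(C)[CH2:5][C:8](=O)[O:3]2)cc1`

I start with what is drawn. C7 carries a methyl group and an aryl ring, and that ring has an ester group para to C7. C7 is also bonded to O3 and to C5. C5 is a methylene carbon with nothing else on it beyond C8. C8 is a carbonyl carbon, and it closes the ring through O3. The lactone ring as drawn has four members. So the two carbon ends of the ring differ: one bears two substituents and the other bears only hydrogens.

Now the bonds. Two ring bonds break, C5-C8 and C7-O3. C5-C7 rises to a double bond. O3-C8 rises to a double bond. The products are `[CH2:5]=[C:7](C)c1ccc(C(=O)OC)cc1` and `O=[C:8]=[O:3]`.

The drawing gives me no timing, so I turn to what the forecaster made of these structures. The forecaster reasoned that no intermediate should form. The forecaster argued that the two new pi bonds would favour a single event through one transition state. Breaking C7-O3 should place partial positive charge on a tertiary benzylic carbon, and the methyl group and the aryl ring could stabilize it. The departing oxygen should carry the matching negative charge. Breaking C5-C8 would instead put charge on a primary methylene carbon, and the forecaster judged that far less favorable. The forecaster concluded that C7-O3 should stretch ahead of C5-C8.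

The height came next. Two sigma bonds would have to break with limited pi overlap developing, the forecaster reasoned. The tertiary benzylic centre should lower that cost only in part. The para ester group should weaken the benzylic help somewhat. The forecaster reasoned that one bond would be largely broken and the other only partly at the transition state, so the transition state should lie near the middle of the path.

Now I walk the path. I fix my yardstick: barriers are counted from the minimum at the reactant end of the path; unless something else is named they are given in electronic energy, in the gas phase, at B3LYP-D3(BJ)/def2-SVP. For the bonds, charges are IAO charges and bond orders are Wiberg bond orders in the IAO basis.

I stop on the climb and look at the two ring bonds that break. 50% into the stretch of the path in which the bonds change, the electronic energy at B3LYP-D3(BJ)/def2-SVP in the gas phase stands at 31.9 kcal/mol above the minimum at the reactant end of the path; C5-C8 is 1.68 Å long (bond order 0.71), C7-O3 is 2.20 Å long (0.23).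

Where is the crest? The transition state comes at 55% of the stretch of the path in which the bonds change. The blind forecast that the transition state would be central holds: judged by how far the bond changes have come, the transition state is central.

How high is it? The crest stands at a barrier in electronic energy above the minimum at the reactant end of the path at B3LYP-D3(BJ)/def2-SVP in the gas phase that comes to 32.5 kcal/mol. Right beside it I set a barrier in electronic energy above the minimum at the reactant end of the path at ωB97M-V/def2-TZVP//B3LYP-D3(BJ)/def2-SVP in the gas phase that comes to 38.5 kcal/mol. On the height: the blind forecast of 36.0 kcal/mol for the barrier in electronic energy above the minimum at the reactant end of the path at B3LYP-D3(BJ)/def2-SVP in the gas phase lies 3.5 kcal/mol over the calculated value.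

I go over the crest and look at the same two bonds on the way down. 75% into the stretch of the path in which the bonds change, the electronic energy at B3LYP-D3(BJ)/def2-SVP in the gas phase stands at 23.3 kcal/mol above the minimum at the reactant end of the path; C5-C8 is 1.96 Å long (bond order 0.30), C7-O3 is 2.36 Å long (0.03).

Do the two bonds change together or one after the other? I take each one in turn. C7-O3 reaches half of its change at 37% of the stretch of the path in which the bonds change. C5-C8 reaches half of its change at 63% of that stretch. The blind forecast that C7-O3 would change before C5-C8 along the path holds: along the path C7-O3 changes before C5-C8.

One question remains. How many stages does the path have? The forecast that the path would run in one stage holds: the path has a single stage.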